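The sulfine `C/[C:5](C1OCCO1)=[S+:6]\[O-:8]` carries two groups on C5: a methyl group and a dioxolane ring, a saturated five-membered ring of three carbons and two oxygens, bound to C5 through the carbon that stands between its two oxygens. C5 is doubly bonded to S6, which bears a formal positive charge and is singly bonded to O8, which bears a formal negative charge. As drawn, O8 stands cis to the methyl group across C5-S6. The second molecule, `[CH:4]#[CH:7]`, is ethyne: C4 and C7 are joined by a triple bond, and each bears one hydrogen and no other group. The reaction as drawn is `C/[C:5](C1OCCO1)=[S+:6]\[O-:8].[CH:4]#[CH:7]>>C[C@:5]1(C2OCCO2)[S:6][O:8][CH:7]=[CH:4]1`. As drawn, from left to right, this step is a 1,3-dipolar cycloaddition of a sulfine (a thiocarbonyl oxide) to an alkyne.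

The sulfine reacts at C5 and O8, the two ends of the chain of C5, S6 and O8, and the alkyne reacts at C4 and C7. Two bonds form: C5-C4 joins the sulfine carbon to one alkyne carbon, and O8-C7 joins the sulfine oxygen to the other. C5-S6 drops to a single bond, and C4-C7 drops to a double bond. At the saddle point the reacting atoms C4, C5, S6, O8 and C7 form a ring of five atoms.

The product `C[C@:5]1(C2OCCO2)[S:6][O:8][CH:7]=[CH:4]1` contains a new five-membered ring in which sulfur and oxygen are neighbours. C5 now bears the methyl group, the dioxolane ring, S6 and C4, and is drawn as a stereocentre. S6 and O8 carry no formal charge, and O8 is bonded to S6 and C7.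

Electronic energies in the gas phase, barriers from the separated molecules; both levels on geometries from B3LYP-D3(BJ)/def2-SVP. This step's barrier reads 21.3 kcal/mol at B3LYP/def2-SVP and 14.7 kcal/mol at B3LYP-D3(BJ)/def2-SVP, a move by -6.6 kcal/mol. For that change the class's median is -8.9 kcal/mol over 511 steps computed alike; eight of ten lie between -10.6 kcal/mol and -6.8 kcal/mol; this step lies over the upper end of that span. What to allow for on a next step of this class computed alike: 2.1 kcal/mol around the barrier at B3LYP/def2-SVP with the class's median added, as in eight of ten or more of these steps. For this step the sum is 12.4 kcal/mol and the barrier at B3LYP-D3(BJ)/def2-SVP 14.7 kcal/mol: 2.3 kcal/mol apart, outside the allowance. Oxidised sulfur needs a larger basis than def2-SVP. This step's barrier is better taken from ωB97M-V/def2-TZVP, which on the same geometries gives 24.7 kcal/mol.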